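To get from left to right in `CC(=O)[C:1]#[N+:3][O-:7].COC(=O)[C:5]#[C:6]C(F)(F)F>>COC(=O)[c:5]1[c:1](C(C)=O)[n:3][o:7][c:6]1C(F)(F)F`, the bonds C1-C5 and O7-C6 have to be made, and the drawing shows no bond that has to be broken outright.

As drawn, from left to right, this step is a 1,3-dipolar cycloaddition of a nitrile oxide to an alkyne.

What are the two molecules that meet? On the left stands the nitrile oxide `CC(=O)[C:1]#[N+:3][O-:7]`. Its reacting atoms form a chain that runs from C1 through N3 to O7. C1 is joined to N3 by a triple bond, N3 carries a formal positive charge, and O7, at the end of the chain, carries a formal negative charge. Its partner is the alkyne `COC(=O)[C:5]#[C:6]C(F)(F)F`, with a triple bond between C5 and C6.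

What becomes of the bonds already present? C1-N3 drops to a double bond. C5-C6 drops to a double bond as well. N3-O7 is drawn as a single bond on both sides, and the formal charges on N3 and O7 are gone in the product.

Which groups do the reacting atoms bear? C1 carries an acetyl group, joined through its carbonyl carbon. C5 carries a methyl ester group, also joined through its carbonyl carbon. C6 carries a trifluoromethyl group. N3 and O7 bear no group at all, and neither end of the alkyne bears a hydrogen, so each of the three reacting carbons has a substituent.

Which atom meets which? As drawn, C1, with its acetyl group, is bonded to C5, the carbon with the ester group. O7 is bonded to C6, the carbon with the trifluoromethyl group.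

What comes out? The product is `COC(=O)[c:5]1[c:1](C(C)=O)[n:3][o:7][c:6]1C(F)(F)F`, which holds a ring of five atoms. Going round it, one passes from C5 to C1, on to N3, on to O7, on to C6, and back to C5. All three groups stay on their carbons, so the acetyl group on C1 and the ester group on C5 stand on neighbouring ring atoms, and the ester group has the trifluoromethyl group on its other side.

What shape do the reacting atoms take on the way? At the saddle point, C1, N3, O7, C6 and C5 form a ring of five atoms.

Counted from the complex of the two partners, the energies are electronic, at B3LYP-D3(BJ)/def2-SVP in the gas phase; how far a bond has come is measured by the share made of its change in Wiberg bond order from end to end of the path.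

14.2 kcal/mol is the barrier, -74.5 kcal/mol the reaction energy.

The saddle point in numbers: C1-C5 2.26 Å (bond order 0.24) and O7-C6 2.30 Å (bond order 0.19).

On the mean the two forming bonds have come 18% of their way at the saddle point; the 118 steps of its class computed alike show a median of 18%, eight of ten between 16% and 20%: this step lies inside that span.

Up to a reaction energy of -76.2 kcal/mol, their median, these steps make up the more downhill half, with saddle points at a median of 17%; the other half at 19%: in this class the bonds have come less far at the saddle points of the more downhill steps; this step is of the less downhill half.

Three classes, computed alike and ordered by their median reaction energies, each with that median and, behind it, the median of how far the bonds have come at its saddle points: this step's own class, 118 steps: -76.2 kcal/mol, 18%; 299 steps of the kind a 1,3-dipolar cycloaddition of a sulfine (a thiocarbonyl oxide) to an alkene: -30.6 kcal/mol, 37%; 210 steps of the kind a Diels-Alder reaction of an azine with an alkene: -7.0 kcal/mol, 42%. At the more reliable ωB97M-V/def2-TZVP the median reaction energy for the 1,3-dipolar cycloaddition of a sulfine to an alkene would be about -27 kcal/mol in place of -30.6 kcal/mol. At ωB97M-V/def2-TZVP the median reaction energy for the Diels-Alder reaction of an azine with an alkene would be about -13 kcal/mol in place of -7.0 kcal/mol.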